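A: One bond has to be made in `C[C:9]([C-:8](C#N)[N+:3](C(F)F)=[CH2:2])=[O:5]>>C[C:9]1=[C:8](C#N)[N:3](C(F)F)[CH2:2][O:5]1`: C2-O5 forms, and no bond breaks as drawn.

B: And the rest of the drawing?

A: N3-C2 drops to a single bond, C9-O5 drops to a single bond, and C8-C9 rises to a double bond. N3 carries the positive formal charge and C8 the negative one; the product as drawn carries neither.

B: What stands on those atoms?

A: C8 bears the cyano group, N3 the difluoromethyl group and C9 a methyl group. The product ring has five members: O5, C2, N3, C8 and C9.

B: What do we call the step?

A: As drawn, from left to right, this step is a ring closure of an acyl azomethine ylide to a 4-oxazoline.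

B: Where were the structures optimised?

A: At B3LYP-D3(BJ)/def2-SVP in the gas phase: the saddle point and the minima on both sides. Every other level here is a single point on those geometries.

B: Then three questions are open. How high is the barrier, what is the reaction energy, and how far does each number differ from level to level?

A: Start at the geometry's own level. Unless something else is named, an energy here is an electronic energy at B3LYP-D3(BJ)/def2-SVP in the gas phase and a barrier is counted from the reactant at its lowest located minimum. On that basis the calculation gives a barrier of 4.6 kcal/mol at B3LYP-D3(BJ)/def2-SVP in the gas phase, in electronic energy, above the reactant at its lowest located minimum. The step comes with a reaction energy of -15.0 kcal/mol at B3LYP-D3(BJ)/def2-SVP in the gas phase, in electronic energy, between the reactant and the product, each at its lowest located minimum.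

B: Now the same B3LYP-D3(BJ) name with the other small basis set, B3LYP-D3(BJ)/6-31G(d)?

A: Those single points put the step at a barrier of 4.1 kcal/mol at B3LYP-D3(BJ)/6-31G(d)//B3LYP-D3(BJ)/def2-SVP in the gas phase, in electronic energy, above the reactant at its lowest located minimum. The product side stands at a reaction energy of -16.1 kcal/mol at B3LYP-D3(BJ)/6-31G(d)//B3LYP-D3(BJ)/def2-SVP in the gas phase, in electronic energy, between the reactant and the product, each at its lowest located minimum. In electronic energy in the gas phase, the change from B3LYP-D3(BJ)/def2-SVP to B3LYP-D3(BJ)/6-31G(d)//B3LYP-D3(BJ)/def2-SVP moves the barrier, counted from the reactant at its lowest located minimum, by 0.5 kcal/mol: the two values count as about the same.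

B: Next name, M06-2X/6-31G(d), on the same basis set?

A: Here the step has a barrier of 5.8 kcal/mol at M06-2X/6-31G(d)//B3LYP-D3(BJ)/def2-SVP in the gas phase, in electronic energy, above the reactant at its lowest located minimum. Its energy balance is a reaction energy of -21.3 kcal/mol at M06-2X/6-31G(d)//B3LYP-D3(BJ)/def2-SVP in the gas phase, in electronic energy, between the reactant and the product, each at its lowest located minimum. In electronic energy in the gas phase, the change from B3LYP-D3(BJ)/def2-SVP to M06-2X/6-31G(d)//B3LYP-D3(BJ)/def2-SVP raises the barrier, counted from the reactant at its lowest located minimum, by 1.2 kcal/mol.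

B: And M06-2X/6-311+G(d,p)?

A: That level's single points yield a barrier of 5.0 kcal/mol at M06-2X/6-311+G(d,p)//B3LYP-D3(BJ)/def2-SVP in the gas phase, in electronic energy, above the reactant at its lowest located minimum. For the whole step they yield a reaction energy of -20.9 kcal/mol at M06-2X/6-311+G(d,p)//B3LYP-D3(BJ)/def2-SVP in the gas phase, in electronic energy, between the reactant and the product, each at its lowest located minimum. In electronic energy in the gas phase, the change from B3LYP-D3(BJ)/def2-SVP to M06-2X/6-311+G(d,p)//B3LYP-D3(BJ)/def2-SVP moves the barrier, counted from the reactant at its lowest located minimum, by 0.4 kcal/mol: the two values count as about the same.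

B: One name remains, ωB97X-D/6-311+G(d,p). What does the saddle point cost there?

A: The single points come to a barrier of 3.1 kcal/mol at ωB97X-D/6-311+G(d,p)//B3LYP-D3(BJ)/def2-SVP in the gas phase, in electronic energy, above the reactant at its lowest located minimum. Ring closure carries a reaction energy of -20.7 kcal/mol at ωB97X-D/6-311+G(d,p)//B3LYP-D3(BJ)/def2-SVP in the gas phase, in electronic energy, between the reactant and the product, each at its lowest located minimum. In electronic energy in the gas phase, the change from B3LYP-D3(BJ)/def2-SVP to ωB97X-D/6-311+G(d,p)//B3LYP-D3(BJ)/def2-SVP lowers the barrier, counted from the reactant at its lowest located minimum, by 1.5 kcal/mol.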